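`CC(C)O[C:1]1=[C:9](C(F)(F)F)[O:8][C:5](=[O:6])[C:4]1=[O:3]`

Look first at the five-membered ring, made of C1, C9, O8, C5 and C4. An isopropoxy group sits on C1 and a trifluoromethyl group sits on C9. C4 carries the carbonyl oxygen O3, C5 carries the carbonyl oxygen O6, and O8 links C9 to C5. Now read the reaction as drawn: `CC(C)O[C:1]1=[C:9](C(F)(F)F)[O:8][C:5](=[O:6])[C:4]1=[O:3]>>CC(C)O[C:1]([C:9](C(F)(F)F)=[O:8])=[C:4]=[O:3].[C-:5]#[O+:6]`.

The step drawn here, read from left to right, is a loss of carbon monoxide from a furan-2,3-dione to an alpha-oxoketene.

Which bonds change? O8-C5 breaks and C5-C4 breaks, so C5 departs with O6 as carbon monoxide. In what remains, O8-C9 rises to a double bond, C1-C9 drops to a single bond, and C4-C1 rises to a double bond.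

What should this cost? The forecaster reasoned that one transition state would handle both cleavages. It expected the ring to distort considerably, with two bonds partly broken at once. The forecaster reasoned that the isopropoxy group would feed electron density into the ring, and that this would lower the reactant and raise the barrier.

And the step as a whole? The forecaster judged that the isopropoxy group would help the product from its place on the ketene carbon, which is probably mistaken, as an alkoxy group there usually destabilizes a ketene. It expected the two lost single bonds to be weighed against a new carbon-oxygen pi bond, a ketene pi bond and the third bond of carbon monoxide. It concluded that the balance would be close to neutral and slightly uphill.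

So how high is the climb? What follows is electronic energy at ωB97M-V/def2-TZVP on geometries from B3LYP-D3(BJ)/def2-SVP in the gas phase wherever nothing else is named, with each barrier counted from the reactant at its lowest located minimum. The calculation arrives at a barrier in electronic energy above the reactant at its lowest located minimum at ωB97M-V/def2-TZVP//B3LYP-D3(BJ)/def2-SVP in the gas phase that comes to 30.2 kcal/mol. The blind forecast of 32.0 kcal/mol for the barrier in electronic energy above the reactant at its lowest located minimum at ωB97M-V/def2-TZVP//B3LYP-D3(BJ)/def2-SVP in the gas phase was 1.8 kcal/mol too high, which counts as a hit.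

Where else can you start the count? Take the path's own first minimum and you meet a barrier in electronic energy above the minimum at the reactant end of the path at ωB97M-V/def2-TZVP//B3LYP-D3(BJ)/def2-SVP in the gas phase that comes to 30.2 kcal/mol.

Now keep the geometries and change the level. Keeping the structures of the saddle point and of the minima on both sides as B3LYP-D3(BJ)/def2-SVP gave them, the barrier in electronic energy above the reactant at its lowest located minimum in the gas phase is 30.4 kcal/mol at B3LYP-D3(BJ)/def2-SVP, 28.7 kcal/mol at B3LYP-D3(BJ)/6-31G(d), 32.0 kcal/mol at M06-2X/6-31G(d), 31.2 kcal/mol at ωB97X-D/6-311+G(d,p) and 30.2 kcal/mol at ωB97M-V/def2-TZVP. You can read each of these as a shift, one at a time. Set against B3LYP-D3(BJ)/def2-SVP, B3LYP-D3(BJ)/6-31G(d)//B3LYP-D3(BJ)/def2-SVP lowers the barrier, counted from the reactant at its lowest located minimum, by 1.7 kcal/mol, both in electronic energy in the gas phase. Next, set against B3LYP-D3(BJ)/def2-SVP, M06-2X/6-31G(d)//B3LYP-D3(BJ)/def2-SVP raises the barrier, counted from the reactant at its lowest located minimum, by 1.6 kcal/mol, both in electronic energy in the gas phase. Finally, set against B3LYP-D3(BJ)/def2-SVP, ωB97X-D/6-311+G(d,p)//B3LYP-D3(BJ)/def2-SVP moves the barrier, counted from the reactant at its lowest located minimum, by 0.8 kcal/mol, which counts as about the same, both in electronic energy in the gas phase.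

What happens when you surround the molecule with a continuum? Going from the gas phase to a conductor-like polarizable continuum model of toluene at B3LYP-D3(BJ)/def2-SVP, in electronic energy, moves the barrier, counted from the reactant at its lowest located minimum, by 0.8 kcal/mol, which counts as about the same. Beside that stands a second treatment of the same solvent: going from the gas phase to the SMD (solvation model based on density) continuum model of toluene at B3LYP-D3(BJ)/def2-SVP, in electronic energy, raises the barrier, counted from the reactant at its lowest located minimum, by 2.0 kcal/mol. Acetonitrile comes next: going from the gas phase to a conductor-like polarizable continuum model of acetonitrile at B3LYP-D3(BJ)/def2-SVP, in electronic energy, raises the barrier, counted from the reactant at its lowest located minimum, by 1.5 kcal/mol. And for its second treatment, going from the gas phase to the SMD (solvation model based on density) continuum model of acetonitrile at B3LYP-D3(BJ)/def2-SVP, in electronic energy, raises the barrier, counted from the reactant at its lowest located minimum, by 2.9 kcal/mol.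

Where does the step lead? The path ends with a reaction energy of 16.3 kcal/mol in electronic energy between the minima at the two ends of the path at ωB97M-V/def2-TZVP//B3LYP-D3(BJ)/def2-SVP in the gas phase. The geometry's own level has a reaction energy of 22.4 kcal/mol in electronic energy between the minima at the two ends of the path at B3LYP-D3(BJ)/def2-SVP in the gas phase. The calculation also gives a reaction energy of 18.6 kcal/mol in electronic energy between the separate, relaxed molecules of the two sides at ωB97M-V/def2-TZVP//B3LYP-D3(BJ)/def2-SVP in the gas phase. The blind forecast of 6.0 kcal/mol for the reaction energy in electronic energy between the separate, relaxed molecules of the two sides at ωB97M-V/def2-TZVP//B3LYP-D3(BJ)/def2-SVP in the gas phase was 12.6 kcal/mol too low.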